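Let us take this case the way the forecaster met it. The forecaster could see the two structures, the bonds that change, the level and the medium; it could see no number from the calculation. You have the same drawing in front of you: `O=[N+]([O-])c1ccc([C:6](/[CH:5]=[CH:3]\[CH3:7])=[O:9])cc1>>O=[N+]([O-])c1ccc(/[C:6](=[CH:5]/[CH:3]=[CH2:7])[OH:9])cc1`.

The step drawn here, read from left to right, is a [1,5] sigmatropic shift of hydrogen from a methyl group, cis to the carbonyl group, to the oxygen of an enone or enal, giving a dienol.

What can you read off that drawing? On the left, C6 carries the nitrophenyl ring and the carbonyl oxygen O9. From C6 the chain runs through C5 and C3 to the methyl carbon C7, and C7 carries H7. The double bond of the chain lies between C5 and C3. On the right, the former H7 sits on O9, and the chain has two double bonds, C5-C6 and C7-C3. Which bonds must change, then? H7-C7 breaks and H7-O9 forms. In the same step C6-O9 and C3-C5 each drop to a single bond, while C5-C6 and C7-C3 each rise to a double bond. The nitro group stands on the far side of the ring and takes no part in the drawn change.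

Now think along with the forecaster. How high should the climb be? The forecaster reasoned that the main cost would be breaking a strong carbon-hydrogen bond at the methyl carbon while the new oxygen-hydrogen bond was only partly formed. It judged that a tautomerization with no catalyst would be intrinsically difficult. It assumed that the entropic term would be small. From these thoughts the forecaster guessed one figure for the barrier. And the transition state? The forecaster reasoned that hydrogen shifts of this type would be fairly symmetric in bond orders, so it expected a central saddle point. The forecaster guessed a length for each of the two bonds to H7.

Now to the calculation, and to the methyl carbon, where you find H7-C7 measuring 1.10 Å at the reactant end of the path. Move along the path to the saddle point, which carries a single imaginary frequency of 1795i cm-1. What has happened to the breaking bond there? You find H7-C7 measuring 1.38 Å at the transition state. The forecast of 1.40 Å for H7-C7 came out 0.02 Å too long, which counts as a hit. And the other bond to the migrating hydrogen? The optimised structure has H7-O9 measuring 1.26 Å. The forecast of 1.25 Å for H7-O9 came out 0.01 Å too short, which counts as a hit. In the dienol you find H7-O9 measuring 0.97 Å at the product end of the path. What does the hydrogen do in the imaginary mode? Of the stretching of the two forming and breaking bonds in the imaginary mode, H7-O9 makes up 55%.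

Turn now from lengths to electrons: the bond orders are of Wiberg's kind, in the IAO basis and the charges are IAO charges, at B3LYP-D3(BJ)/def2-SVP. Take the two bonds to H7 again, where the saddle point has an H7-O9 bond order of 0.41 at the transition state and an H7-C7 bond order of 0.44. Then walk down the chain from the oxygen. You meet a C6-O9 bond order of 1.39 and a C5-C6 bond order of 1.34. Beyond them come a C3-C5 bond order of 1.43 and a C7-C3 bond order of 1.39. How do the two bonds to H7 stand against their own start and finish? H7-O9 stands at 50% of its change in bond order, and H7-C7 stands at 55% of its change in bond order. On average the two forming and breaking bonds stand at 52% of their change in bond order, and the calculation reports a synchronicity of 0.96 at the transition state. The blind forecast that the transition state would be central holds: the saddle point is central. H7-C7 and H7-O9 are about equally far along at the transition state, and the path has a single stage.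

What about the charges on the atoms that trade the hydrogen? For the migrating atom, set H7 with a charge of 0.16 e at the reactant end of the path beside H7 with a charge of 0.27 e at the transition state. For the carbon it leaves, set C7 with a charge of -0.39 e at the reactant end of the path beside C7 with a charge of -0.44 e at the transition state. For the oxygen that receives it, set O9 with a charge of -0.42 e at the reactant end of the path beside O9 with a charge of -0.43 e at the transition state.

That leaves the energy, the question we opened with. One convention comes in here. Unless the sentence names something else, read every energy as free energy (harmonic, 1 M) at ωB97M-V/def2-TZVP on geometries from B3LYP-D3(BJ)/def2-SVP in the gas phase and every barrier as measured from the minimum at the reactant end of the path. Between the enone and the dienol the calculation arrives at a reaction energy of 10.8 kcal/mol between the minima at the two ends of the path, in free energy (harmonic, 1 M) at ωB97M-V/def2-TZVP//B3LYP-D3(BJ)/def2-SVP in the gas phase. For the climb itself it arrives at a barrier that comes to 29.0 kcal/mol above the minimum at the reactant end of the path, in free energy (harmonic, 1 M) at ωB97M-V/def2-TZVP//B3LYP-D3(BJ)/def2-SVP in the gas phase. The blind forecast of 35.0 kcal/mol for the barrier in free energy (harmonic, 1 M) above the minimum at the reactant end of the path at ωB97M-V/def2-TZVP//B3LYP-D3(BJ)/def2-SVP in the gas phase came out 6.0 kcal/mol too high.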